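Which bonds have to be made and which broken in `[cH:7]1[cH:6][n:4][n:1][cH:2][n:11]1.COB(OC)[CH:5]=[CH2:10]>>COB(OC)[C@@H:5]1[C@H:2]2[N:1]=[N:4][C@H:6]([CH:7]=[N:11]2)[CH2:10]1`, and what does each molecule become?

The step drawn here, read from left to right, is a Diels-Alder reaction of an azine with an alkene or allene.

Two bonds have to be made, C6-C10 and C2-C5, and no pair of atoms loses its bond altogether. On the left stand two molecules. One is a six-membered ring of three nitrogen and three carbon atoms, with N1 and N4 adjacent. The other is an alkene: C5 carries a boron atom with two methoxy groups, and C10 is the methylene end. C2 and C6 lie opposite each other in the ring, and each carries one hydrogen. The new bond C6-C10 ties the methylene end to the ring, and the new bond C2-C5 ties the boron-bearing carbon to the ring. C10-C5 drops to a single bond. Within the ring, C6-N4, N1-C2, C7-C6 and C2-N11 each drops to a single bond. N4-N1 rises to a double bond, and C7-N11 rises to a double bond. On the right stands one molecule, a bicycle with C2 and C6 as its bridgeheads, joined by three bridges of two atoms each: N1 and N4, N11 and C7, C5 and C10. C2, C5 and C6 are drawn as stereocentres in this product.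

Everything here is at B3LYP-D3(BJ)/def2-SVP in the gas phase, the geometries and harmonic frequencies too; each reaction energy is the difference between the separate, relaxed molecules of the two sides: what the product side has, less what the reactant side has; in this class two molecules become one. The correction of this step is +4.2 kcal/mol: its reaction energy is -16.3 kcal/mol in electronic energy and -12.1 kcal/mol with zero-point energy. Zero-point energy is what vibrations hold even at absolute zero; one molecule made from two has more vibrations than the two had together. Over all 22,029 computed steps in which two molecules become one, whatever their class, none larger than 28 non-hydrogen atoms, the median correction is +4.5 kcal/mol, four in five from +3.4 kcal/mol to +5.6 kcal/mol; for a step whose class is not counted, that gives: electronic reaction energy plus 4.5 kcal/mol, margin 1.1 kcal/mol. That count is mostly of cycloadditions, though, and a whole class of any kind can lie outside its margin. +4.1 kcal/mol is the median correction of 586 counted steps of this one class; four in five of them lie from +3.6 kcal/mol to +4.6 kcal/mol; this step lies inside that range. For a further step of the class: add 4.1 kcal/mol to its electronic reaction energy to obtain the one with zero-point energy; margin 0.5 kcal/mol, as far as that range reaches from the median; neither margin says how accurate a reaction energy is at this level: each measures the spread of the correction. The coarser rule, worked on this step, gives -11.8 kcal/mol where the calculation has -12.1 kcal/mol: 0.3 kcal/mol apart, inside the coarser rule's margin of 1.1 kcal/mol. Worked with the class's median, -16.3 kcal/mol plus 4.1 kcal/mol comes to -12.2 kcal/mol, 0.1 kcal/mol from the computed -12.1 kcal/mol, inside the class's margin of 0.5 kcal/mol; here the class's rule comes nearer.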